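How high is the barrier in this step? Begin with the drawing, and read it atom by atom before any energy comes up.

`C[C@@H](O)[C@H](C)[C:5]([C@H]1CO[C@@]2(C)OC[C@@H]1[C@@H]2C)=[O:6].[IrH+:7]<-1<-2<-3<-4<-5(<-[c]6([c]4([c-]1([c]3([c]62C)C)C)C)C)[O:4]CC[NH:1]5C>>C[C@@H](O)[C@H](C)[C@@H:5]([C@H]1CO[C@@]2(C)OC[C@@H]1[C@@H]2C)[OH:6].[Ir+:7]1<-2<-3<-4<-5(<-[c]6([c]5([c]4([c]2(C)[c-]36C)C)C)C)[O:4]CC[N:1]1C`

A neural network potential named OrbMol v2 supplied the coordinates and energies.

An arrow in the drawing marks a ligand atom that lends electrons to the metal, and arrows from neighbouring carbons stand together for one side-on hold. The ligands on Ir7 at the start include pentamethylcyclopentadienyl and an amino alkoxide. The amine N1 and the oxide O4 both sit on Ir7, joined to each other by a chain of carbons, and N1 also carries a methyl group and H1. H7 sits on Ir7 alone.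

What happens here is the reduction of a carbonyl group by an iridium hydride and the amine bound beside it.

The partner is a ketone: C5 carries the double bond to O6, a side chain with a hydroxyl group, and a bridged ring system with two oxygens on one carbon. As drawn, C5-H7 and O6-H1 form, and Ir7-H7 and N1-H1 break. The product holds a secondary alcohol at C5, and N1 ends as an amido nitrogen on Ir7.

Does the complex carry a charge? The charges drawn on the metal and on its ring cancel, and the complex is neutral. Do the partners part? The two drawn molecules form one complex at the start and at the end.

Where does each hydrogen stand on the way? At the transition state the hydride lies nearer to carbon than to the metal but still bridges both, and the proton is on the move. Ir7-H7 passes from 1.59 Å at the start to 1.92 Å at the saddle, and N1-H1 is 1.02 Å at the start and 1.19 Å in the transition structure. At the transition state the angle Ir7-H7-C5 comes to 154°, and the angle N1-H1-O6 measures 170° at the saddle. No length is given for O6-H1 at the transition state, where the method is less certain. C5-H7 is 1.22 Å at the saddle and 1.10 Å at the end, and at the end O6-H1 is 0.98 Å.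

How do the heavy atoms follow? At the transition state O6-C5 is 1.34 Å; it is 1.22 Å at the start and 1.43 Å at the end. At the transition state Ir7-N1 is 2.09 Å; it is 2.15 Å at the start and 1.98 Å at the end. Ir7-O4 passes from 2.08 Å through 2.01 Å at the saddle point to 1.97 Å.

Now the energies, which answer your question.

OrbMol v2 approximates ωB97M-V/def2-TZVPD, and a small network trained at this level on like steps corrected its electronic energies.

Zero-point energy is not part of the electronic energies, and a hydrogen moves in this step.

Energies are gas-phase electronic energy, counted from the starting minimum.

The step carries a barrier of 17.4 kcal/mol.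

The start is one located arrangement of the partners, in one conformer, which need not be the lowest.

Counted from the start, the final form is 5.7 kcal/mol higher, which leaves 11.7 kcal/mol for the reverse step.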